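`CC(=O)O/[CH:1]=[CH:8]/[CH:6]=[CH2:4].O=C[CH:9]=[CH2:2]`

Six atoms make the ring where everything happens: C1, C8, C6, C4, C2, C9. I start there. Four of them come from the diene `C=C/C=C/OC(C)=O`, whose labelled form is `CC(=O)O/[CH:1]=[CH:8]/[CH:6]=[CH2:4]`. The other two come from `C=CC=O`, labelled `O=C[CH:9]=[CH2:2]`.

I read the diene. C1 bears the acetoxy group. C4 is the free methylene end. C8 and C6 lie between them. Now the partner. C9 bears the aldehyde group. C2 is its methylene end.

Which bonds must change? I go round the ring. C4-C2 forms. C1-C9 forms. That closes the ring of the product `CC(=O)O[C@@H:1]1[CH:8]=[CH:6][CH2:4][CH2:2][C@@H:9]1C=O`, a cyclohexene as drawn. C6-C8 rises to a double bond. C4-C6 drops to a single bond. C8-C1 drops to a single bond. C2-C9 drops to a single bond. In the product the acetoxy carbon and the aldehyde-bearing carbon are neighbours. Good. The step is settled.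

At the saddle point the reacting atoms form a ring of six atoms, endo, with the diene s-cis. The saddle point and the minima on both sides were optimised at B3LYP-D3(BJ)/def2-SVP in the gas phase. Every other level is a single point on those geometries.

Now I need energies, and a convention comes with them: what follows is electronic energy at B3LYP-D3(BJ)/def2-SVP in the gas phase wherever nothing else is named, with each barrier counted from the separated molecules.

What is open? How high is the barrier at the geometry's own level? What does each of the other three levels do to that number? I take the shifts before the barriers. I order the levels by their names.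

I begin with the level that shares its functional's name and basis set with the geometry's own: set against B3LYP-D3(BJ)/def2-SVP, B3LYP/def2-SVP//B3LYP-D3(BJ)/def2-SVP raises the barrier, counted from the separated molecules, by 10.1 kcal/mol, both in electronic energy in the gas phase.

Next the level with another functional on the same basis set: set against B3LYP-D3(BJ)/def2-SVP, PBE0-D3(BJ)/def2-SVP//B3LYP-D3(BJ)/def2-SVP lowers the barrier, counted from the separated molecules, by 1.7 kcal/mol, both in electronic energy in the gas phase.

Then the level where functional and basis set are both different: set against B3LYP-D3(BJ)/def2-SVP, ωB97M-V/def2-TZVP//B3LYP-D3(BJ)/def2-SVP raises the barrier, counted from the separated molecules, by 7.6 kcal/mol, both in electronic energy in the gas phase.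

Now the barriers themselves, in the same order. The starting number is a barrier of 7.0 kcal/mol in electronic energy above the separated molecules at B3LYP-D3(BJ)/def2-SVP in the gas phase.

The single point at the second level yields a barrier of 17.1 kcal/mol in electronic energy above the separated molecules at B3LYP/def2-SVP//B3LYP-D3(BJ)/def2-SVP in the gas phase.

For the third level I note a barrier of 5.3 kcal/mol in electronic energy above the separated molecules at PBE0-D3(BJ)/def2-SVP//B3LYP-D3(BJ)/def2-SVP in the gas phase.

The fourth level leaves me with a barrier of 14.6 kcal/mol in electronic energy above the separated molecules at ωB97M-V/def2-TZVP//B3LYP-D3(BJ)/def2-SVP in the gas phase.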